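The groups on and next to the reacting atoms can be read straight off the drawing: `CC[C:7](/[CH:9]=[N:4]/c1ccccc1OC)=[N+:2]=[N-:3]>>CC[c:7]1[cH:9][n:4](-c2ccccc2OC)[n:3][n:2]1`. As drawn, from left to right, this step is a ring closure of an alpha-diazoimine to a 1,2,3-triazole. In the reactant, C7 is the carbon of the diazo group. It bears an ethyl group and is double-bonded to N2, and N2 is in turn double-bonded to the end nitrogen, N3. The formal charges sit on this chain, plus on N2 and minus on N3. The other neighbour of C7 is C9, which carries one hydrogen and is double-bonded to N4, the imine nitrogen. N4 bears a phenyl ring, and that ring has a methoxy group on the carbon next to the one attached to N4. The reactant is an open chain: N3 and N4 are linked through N2, C7 and C9, with no direct bond between them. The step takes no second molecule. N4-N3 forms between the end of the diazo group and the imine nitrogen, and this new bond closes a five-membered ring of C7, C9, N4, N3 and N2. N4-C9 and C7-N2 drop to single bonds, and C9-C7 rises to a double bond. N4 now has three single bonds, to N3, to C9 and to the phenyl ring, and the product carries no formal charges. Gas phase, electronic energies, barriers from the minimum at the reactant end of the path; the geometries come from B3LYP-D3(BJ)/def2-SVP. From B3LYP-D3(BJ)/def2-SVP to ωB97M-V/def2-TZVP this step's barrier goes from 5.5 kcal/mol to 7.6 kcal/mol: by +2.1 kcal/mol. In its class the 39 steps computed alike have a median move of +2.3 kcal/mol; eight of ten of those steps lie between +2.0 kcal/mol and +2.3 kcal/mol: this step lies inside that span. To estimate the barrier at ωB97M-V/def2-TZVP of a next step computed alike, take its barrier at B3LYP-D3(BJ)/def2-SVP, add the median of the class and keep 0.3 kcal/mol as allowance; eight of ten or more of the counted steps lay inside. With nothing added this step's barriers at B3LYP-D3(BJ)/def2-SVP and at ωB97M-V/def2-TZVP lie 2.1 kcal/mol apart; the sum comes to 7.8 kcal/mol with the median, 0.2 kcal/mol away: within the allowance. None of the 39 steps counted is this step.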